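Which bonds change in the reaction `CCO[C:4]1=[C:7](C(=O)OC)[CH2:8][S:9](=O)(=O)[CH2:3]1>>CCO[C:4]([C:7](C(=O)OC)=[CH2:8])=[CH2:3].O=[S:9]=O`, and how high is the barrier of this step?

The ethoxy group stands on C4 and the methyl ester group on C7, and these two carbons are the ends of the only carbon-carbon double bond in the ring. Next to them lie the two methylene carbons: C3 is bonded to C4, and C8 is bonded to C7. Both methylene carbons are also bonded to S9, which bears two oxygens. Counted round, the ring of `CCO[C:4]1=[C:7](C(=O)OC)[CH2:8][S:9](=O)(=O)[CH2:3]1` has five atoms: C3, C4, C7, C8 and S9. The ethoxy group and the ester group stand outside this ring as substituents.

Now compare the two sides of the reaction. On the right, S9 appears in `O=[S:9]=O`, still bearing its two oxygens and bonded to no carbon. Hence C8-S9 breaks and C3-S9 breaks, and the ring opens at both sides of the sulfur. The four carbons then form the open chain of `[CH2:3]=[C:4](OCC)[C:7](=[CH2:8])C(=O)OC`, which runs C3, C4, C7, C8. The carbons C3 and C8 have each lost their bond to sulfur, and each becomes a methylene end of this chain. C8-C7 rises to a double bond, and C4-C3 rises to a double bond. C7-C4 drops to a single bond, and it becomes the link between the two new double bonds. No bond to the ethoxy group or to the ester group changes: the ethoxy group stays on C4 and the ester group stays on C7. One neutral molecule thus becomes two neutral molecules, the substituted chain and sulfur dioxide.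

No structure was relaxed in a solvent: each number there rests on single points at the gas-phase geometries and is set against the gas phase; energies are electronic, at B3LYP-D3(BJ)/def2-SVP, the barrier counted from the minimum at the reactant end of the path; 0.5 kcal/mol or less counts as about the same. For this loss of sulfur dioxide from the ring, the calculation gives a barrier of 19.3 kcal/mol in the gas phase. S9 carries both of its oxygens from the ring into the departing sulfur dioxide. With the conductor-like model, acetonitrile raises the barrier by 0.5 kcal/mol; toluene raises it by 0.4 kcal/mol: both count as about the same as in the gas phase. With SMD, acetonitrile raises the barrier by 0.7 kcal/mol; toluene raises it by 0.6 kcal/mol. Which of the two continuum models is used, the conductor-like one or SMD, moves the barrier by no more than 0.5 kcal/mol for either solvent. By charge is meant the IAO charge. The labelled atoms are, as drawn, the ring atoms C3, C4, C7, C8 and S9: C8-S9 and C3-S9 break, C8-C7 and C4-C3 rise to double bonds, and C7-C4 drops to a single bond. Signs aside, the labelled atoms bear 0.61 e less charge at the transition state than at the reactant end of the path. Of every 100 steps computed alike whose labelled atoms bear over 0.10 e less charge, signs aside, at the transition state, acetonitrile in the conductor-like model lowers the barrier in 31, leaves it about the same in 36 and raises it in 33: this step is one of the 36 with about the same barrier; in SMD acetonitrile raises this step's barrier. B3LYP-D3(BJ)/def2-SVP puts this step's gas-phase barrier too low: on the same geometries ωB97M-V/def2-TZVP gives 33.4 kcal/mol.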